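How high is the barrier for the addition of `O=[C:2]=[CH:1]F` to `[O:9]=[CH:5]CF`, and how does that height depend on the way it is counted?

As drawn, C1 carries a fluorine and a hydrogen and is doubly bonded to C2, which bears the terminal oxygen. C5 carries a hydrogen and the fluoromethyl group and is doubly bonded to O9. C1-C5 and C2-O9 form, while C1-C2 and C5-O9 each drop to a single bond. The product `O=C1O[C@H](CF)[C@H]1F` has a four-membered ring.

The forecaster reasoned that O9 should reach toward C2 and that C1-C5 should close later. It reasoned that the fluorine on C1 should make C2 more electrophilic and C1 a poorer end for the closing bond. The forecaster expected the fluoromethyl group on C5 to lower the donor ability of O9. The forecaster concluded that the barrier should be that of a thermally reluctant uncatalysed addition. For the reaction energy, the forecaster reasoned that trading two pi bonds for two sigma bonds should pay well. The forecaster expected the ring to take back a large share of that gain and concluded that the step should stay clearly downhill.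

The level is ωB97M-V/def2-TZVP//B3LYP-D3(BJ)/def2-SVP in the gas phase and the energies are given in electronic energy, unless something else is named; a barrier is counted from the separated molecules. The calculation finds a barrier of 12.7 kcal/mol in electronic energy above the separated molecules at ωB97M-V/def2-TZVP//B3LYP-D3(BJ)/def2-SVP in the gas phase. As to the height of the saddle point, the blind forecast of 33.0 kcal/mol for the barrier in electronic energy above the separated molecules at ωB97M-V/def2-TZVP//B3LYP-D3(BJ)/def2-SVP in the gas phase was 20.3 kcal/mol too high.

Zero-point energy is the vibrational energy that a molecule keeps even at absolute zero. With that term included, the figure is a barrier of 14.6 kcal/mol in electronic energy with zero-point energy above the separated molecules at ωB97M-V/def2-TZVP//B3LYP-D3(BJ)/def2-SVP in the gas phase. For enthalpy the count gives a barrier of 13.7 kcal/mol in enthalpy above the separated molecules at ωB97M-V/def2-TZVP//B3LYP-D3(BJ)/def2-SVP in the gas phase. Free energy brings a barrier of 26.5 kcal/mol in free energy (harmonic, 1 atm) above the separated molecules at ωB97M-V/def2-TZVP//B3LYP-D3(BJ)/def2-SVP in the gas phase. With the low modes treated after Grimme, the value is a barrier of 27.0 kcal/mol in free energy (low modes after Grimme, 1 atm) above the separated molecules at ωB97M-V/def2-TZVP//B3LYP-D3(BJ)/def2-SVP in the gas phase. A change of standard state gives a barrier of 24.6 kcal/mol in free energy (harmonic, 1 M) above the separated molecules at ωB97M-V/def2-TZVP//B3LYP-D3(BJ)/def2-SVP in the gas phase and a barrier of 25.1 kcal/mol in free energy (low modes after Grimme, 1 M) above the separated molecules at ωB97M-V/def2-TZVP//B3LYP-D3(BJ)/def2-SVP in the gas phase.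

The count can also start elsewhere. From there the calculation has a barrier of 17.9 kcal/mol in electronic energy above the complex of the two partners at ωB97M-V/def2-TZVP//B3LYP-D3(BJ)/def2-SVP in the gas phase. The same start serves for a barrier of 20.9 kcal/mol in free energy (harmonic, 1 atm) above the complex of the two partners at ωB97M-V/def2-TZVP//B3LYP-D3(BJ)/def2-SVP in the gas phase. Counted from the complex of the two partners the barrier in electronic energy at B3LYP-D3(BJ)/def2-SVP in the gas phase is 7.1 kcal/mol higher than counted from the separated molecules. Keep basis-set superposition in mind: with a double-zeta basis, partners that sit close use each other's basis functions, so the complex and the saddle point both come out a few kcal/mol too low relative to the separated molecules.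

Turning to the two ends of the step, the calculation arrives at a reaction energy in electronic energy between the separate, relaxed molecules of the two sides at ωB97M-V/def2-TZVP//B3LYP-D3(BJ)/def2-SVP in the gas phase that comes to -46.8 kcal/mol. The blind forecast of -21.0 kcal/mol for the reaction energy in electronic energy between the separate, relaxed molecules of the two sides at ωB97M-V/def2-TZVP//B3LYP-D3(BJ)/def2-SVP in the gas phase was 25.8 kcal/mol too high.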